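Problem. Take the step `NC[CH:7]=[O:8].C[C:3](C)([NH2:4])[CH3:5]>>C[C:3](C)=[NH:4].NC[CH:7]([OH:8])[CH3:5]`, in which the amine `CC(C)(C)N` and the aldehyde `NCC=O` give the imine `CC(C)=N` and the alcohol `CC(O)CN`. How high is the barrier, and where between the two sides does the transition state stand? The RGD1 data set reports no path followed from this saddle point at a DFT level; it assigned the saddle point to this reaction with a trained classifier. The saddle point and the energies are the set's: electronic energies at B3LYP-D3/TZVP in the gas phase, each side as the set optimised it, each molecule on its own. Ours, at B3LYP-D3(BJ)/def2-SVP on the set's geometries, are the bond orders (Wiberg, IAO basis) and the IAO charges.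

Solution. Which bonds change? The amine gives up a methyl group and a hydrogen. C3-C5 breaks and N4-H4 breaks. On the aldehyde, C5-C7 forms and H4-O8 forms. C3-N4 rises to a double bond, and C7-O8 drops to a single bond.

What kind of transition state is this? The reacting atoms C3, C5, C7, O8, H4 and N4 form a ring of six atoms.

What would one expect from the structures alone? The forecaster reasoned that cleaving a carbon-carbon single bond to an unactivated methyl group should be very costly. It reasoned that the migrating carbon would have to bridge two carbons at once and would overlap poorly with both. The forecaster judged that exchanging one double bond for another should give a nearly balanced reaction energy, so that the barrier would get no help from that side. The forecaster expected the heavy atoms to carry the motion, with C3-C5 strongly stretched. It thought that H4 would be partly transferred but closer to nitrogen.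

How high is the climb? The calculation gives a 60.0 kcal/mol barrier above the separate reactants. The blind forecast of 80.0 kcal/mol for the barrier came out 20.0 kcal/mol too high. Beside it stand a reaction energy that comes to 2.4 kcal/mol and, for the way back, a reverse barrier above the separate products that comes to 57.6 kcal/mol.

How far apart are the atoms at the saddle point? The optimised structure has 2.32 Å for C5-C7 and 1.62 Å for H4-O8 and 2.54 Å for C3-C5 and 1.05 Å for N4-H4 at the transition state. On the breaking carbon-carbon bond: the forecast of 2.20 Å for C3-C5 came out 0.34 Å too short. For the bond from nitrogen to hydrogen, the forecast of 1.15 Å for N4-H4 came out 0.10 Å too long, which counts as a hit.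

How far has each bond come? C3-C5 has made 73% of its change in bond order, and C5-C7 has made 38% of its change in bond order. For the two bonds to H4, N4-H4 has made 20% of its change in bond order, and H4-O8 has made 16% of its change in bond order. On average the four forming and breaking bonds stand at 37% of their change in bond order, and the saddle point is early.

The answer: a barrier of 60.0 kcal/mol above the separate reactants at B3LYP-D3/TZVP; an early transition state. A second calculation, at the more reliable ωB97M-V/def2-TZVP//B3LYP-D3(BJ)/def2-SVP and with each molecule at its lowest located minimum, gives this step a forward barrier of 67.8 kcal/mol.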